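The bonds to be made in `CC(=O)O/[CH:1]=[CH:5]/[CH:3]=[CH2:6].C[C:9](c1ccccc1)=[S:7]>>CC(=O)O[C@@H:1]1[CH:5]=[CH:3][CH2:6][S:7][C@:9]1(C)c1ccccc1` are C1-C9 and C6-S7; C1-C5, C3-C6 and C9-S7 each drop to a single bond, and C5-C3 rises to a double bond. As drawn, from left to right, this step is a hetero-Diels-Alder reaction of a diene with a thiocarbonyl compound. The diene is an open chain of four carbons in the order C1, C5, C3, C6. C6 is a plain methylene end with two hydrogens. C1 carries one hydrogen and an acetate group, attached through the ester's single-bonded oxygen, and across C1-C5 that oxygen stands trans to C3. C5 and C3 carry one hydrogen each. The thiocarbonyl partner has S7 double-bonded to C9, and C9 carries a methyl group and a phenyl ring. The acetate-bearing end of the diene is the carbon that bonds to C9, and the methylene end is the one that bonds to S7. The product is a six-membered ring of C1, C5, C3, C6, S7 and C9, with sulfur as its single heteroatom. C1 now bears hydrogen, the acetate oxygen, C5 and C9. C9 bears methyl, phenyl, C1 and S7, four groups with no hydrogen among them. C6 is a methylene group between C3 and S7, and S7 is a ring sulfur with two carbon neighbours, C6 and C9. C1 and C9 are stereocentres in the product as drawn, each with a defined configuration. Electronic energies in the gas phase, barriers from the separated molecules; both levels on geometries from B3LYP-D3(BJ)/def2-SVP. The transition state computed for this step is the endo one. +4.8 kcal/mol: by so much this step's barrier moves from B3LYP-D3(BJ)/def2-SVP, 5.1 kcal/mol, to B3LYP-D3(BJ)/def2-TZVP, 9.9 kcal/mol. The class's own record, 148 steps computed alike: a median move of +3.6 kcal/mol, eight of ten from +2.6 kcal/mol to +4.5 kcal/mol: this step lies over the upper end of that span. Add the class's median to a barrier at B3LYP-D3(BJ)/def2-SVP: in eight of ten or more of these steps the sum lay within 1.0 kcal/mol of the barrier at B3LYP-D3(BJ)/def2-TZVP; on a next step of the class allow for as much. This step's own barriers, 5.1 kcal/mol at B3LYP-D3(BJ)/def2-SVP and 9.9 kcal/mol at B3LYP-D3(BJ)/def2-TZVP, differ by 4.8 kcal/mol; the sum comes to 8.7 kcal/mol with the median, 1.2 kcal/mol away: outside the allowance. This step is itself among the 148 steps counted.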